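The case is this structure: `C[O:9][c:7]1ccc[n:10][c:8]1-[n:6]1[c:1]([S@+:3](Cc2ccccc2N2CCCCC2)[O-:2])nc[cH:4]1`. At one end sits a piperidine ring, bonded through its nitrogen to a benzene ring. The neighbouring ring carbon bears a methylene group, which leads to S3, a sulfur bearing O2. S3 is bonded to C1 of an imidazole ring, and the ring nitrogen N6 beside C1 is bonded to C8 of a pyridine ring. That bond, N6-C8, is the moving part. No bond forms or breaks: this is a rotation about the bond that joins two aromatic rings, by way of the flat form. Around N6-C8, C4 bears a hydrogen, C1 bears a sulfur substituent, N10 is bare and C7 bears a methoxy group. Both energies and geometries rest on a neural network potential, OrbMol v2.

The forecaster, given the drawing and the motion alone, took the start to be strongly twisted, with three of the four flanking positions occupied and N10 offering only a lone pair. It judged the stated passage the easier of the two, for it kept the sulfinyl group away from the methoxy group and sent it past the small pyridine nitrogen, while H4 went by the methoxy oxygen. The H4 contact seemed tolerable, a polarized ring hydrogen near oxygen being only mildly repulsive if the methyl stayed turned away from the imidazole. Sulfur against N10 looked like the costly contact, though the sulfinyl group could rotate O2 away and present the electron-poor side of sulfur to N10. The outward splay of substituents on the imidazole ring, some conjugation in the flat form and opening angles at N6 and C8 all promised relief. Against these it counted weak contacts of the sulfinyl arm or benzyl ring with the pyridine face, lost on flattening. It settled on a moderate barrier, well below that of a comparable all-carbon biaryl, and a start twist short of perpendicular, with N10 allowing partial conjugation.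

In the calculation, going through the plane brings C1 past N10 and C4 past C7. The passage with C1 facing C7 was not computed. The angle between the two ring planes goes from about 55° at the outset to 5° at the top and to about 45° at the finish. For the twist at the start the guess stood at 62°, about 7° too wide. The potential was fitted to ωB97M-V in def2-TZVPD. Where C1 passes N10, the nearest approach is S3···N10 at 2.73 Å. Where C4 passes C7, H4···O9 closes to 2.14 Å at the top. C1-S3 turns as well on the way, and the torsion N6-C1-S3-O2 is 80° at the top. N6-C8 keeps the value 1.42 Å from start to end, and at the top the torsion angle C1-N6-C8-C7 comes to 176°. Counting starts at the starting form, with gas-phase electronic energy, unless said otherwise. The calculation finds a barrier of 4.2 kcal/mol in electronic energy, alongside a barrier of 4.9 kcal/mol in free energy at 298 K, low modes after Grimme. One starting conformer stands behind the barrier. The guess for the barrier in electronic energy, 8.5 kcal/mol, proved 4.3 kcal/mol too high. The step ends 2.8 kcal/mol above its start in electronic energy, leaving 1.4 kcal/mol in electronic energy for the reverse step. In free energy at 298 K the end lies at 2.6 kcal/mol against the start.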